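Read the groups off the drawing: `O=c1o[cH:2][cH:4][c:3](C(F)(F)F)[cH:1]1.CC(=O)[C:7]#[CH:5]>>CC(=O)[C:7]1=[CH:5][C@@H:1]2C(=O)O[C@H:2]1[CH:4]=[C:3]2C(F)(F)F`.

As drawn, from left to right, this step is a Diels-Alder reaction of a 2-pyrone with an alkyne.

In the six-membered ring of `O=c1[cH:1][c:3](C(F)(F)F)[cH:4][cH:2]o1`, C1 carries one hydrogen and stands next to the ring carbonyl carbon. C2 also carries one hydrogen and is the carbon bonded to the ring oxygen. C3 carries the trifluoromethyl group and sits between C1 and C4, while C4 carries a hydrogen and links C3 to C2. Drawn with localised bonds, this ring has one double bond between C1 and C3 and another between C2 and C4, with a single bond between C3 and C4.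

In the alkyne `[CH:5]#[C:7]C(C)=O`, the triple bond runs between C5 and C7. C5 is the terminal carbon and carries a hydrogen. C7 carries the acetyl group, a ketone carbonyl with a methyl group on it.

Two carbon-carbon bonds form. C1-C5 forms, joining the ring carbon next to the carbonyl to the terminal alkyne carbon. C2-C7 forms, joining the ring carbon on the oxygen to the alkyne carbon that bears the acetyl group. C1-C3 drops to a single bond, and so does C4-C2. C3-C4 rises to a double bond. C5-C7 drops to a double bond.

The product `CC(=O)[C:7]1=[CH:5][C@@H:1]2C(=O)O[C@H:2]1[CH:4]=[C:3]2C(F)(F)F` has a new six-membered carbon ring made of C1, C5, C7, C2, C4 and C3, bridged between C1 and C2 by the ring carbonyl and ring oxygen. C1 and C2 each bear one hydrogen, C7 keeps the acetyl group, C5 its hydrogen, and C3 the trifluoromethyl group.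

Counted from the separated molecules: electronic energies, gas phase, geometries from B3LYP-D3(BJ)/def2-SVP throughout.

At M06-2X/def2-TZVP this step's barrier is 18.8 kcal/mol, at ωB97M-V/def2-TZVP 18.5 kcal/mol: a move by -0.3 kcal/mol.

Eight of ten of the 30 steps of its class computed alike show a move between -1.0 kcal/mol and -0.2 kcal/mol, with a median of -0.6 kcal/mol: this step lies inside that span.

In eight of ten or more of these steps the class's median, added to the barrier at M06-2X/def2-TZVP, gave the barrier at ωB97M-V/def2-TZVP to within 0.4 kcal/mol: on a next step of the class computed alike allow for that much.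

On this step itself 18.8 kcal/mol with the median added gives 18.2 kcal/mol, 0.3 kcal/mol from the 18.5 kcal/mol at ωB97M-V/def2-TZVP: within that allowance; with nothing added the two barriers lie 0.3 kcal/mol apart; this step is itself among the 30 steps counted.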